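`c1cc([C:6](=[CH2:1])/[CH:9]=[CH:3]\[CH:8]=[CH:10]/[CH3:5])ccn1`

The question: which bonds change in this step, and what barrier does it have? In the reactant a pyridine ring is bonded to C6 through the ring carbon opposite its nitrogen, C6 also carries the methylene end C1, and the methyl carbon C5 stands on C10 at the other end of the chain: `c1cc([C:6](=[CH2:1])/[CH:9]=[CH:3]\[CH:8]=[CH:10]/[CH3:5])ccn1>>c1cc(/[C:6]([CH3:1])=[CH:9]/[CH:3]=[CH:8]\[CH:10]=[CH2:5])ccn1`. As drawn, from left to right, this step is a [1,7]-sigmatropic hydrogen shift.

The reactant is a triene. Its carbon chain runs C1, C6, C9, C3, C8, C10, C5, seven carbons in a row, with double bonds between C1 and C6, between C9 and C3, and between C8 and C10; single bonds join C6 to C9 and C3 to C8. C5 carries H5 and two further hydrogens. C1 bears two hydrogens. C9, C3, C8 and C10 each bear one hydrogen and no other substituent. The double bonds between C9 and C3 and between C8 and C10 are both drawn cis. Neither species has a formal charge, and the pyridine ring is drawn the same in both.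

H5 passes from C5 to C1, the two ends of the chain. The H5-C5 bond breaks and the H5-C1 bond forms. C5-C10 rises to a double bond, C8-C3 rises to a double bond, and C9-C6 rises to a double bond, while C10-C8, C3-C9 and C6-C1 each drop to a single bond.

The product is again a triene, now with a methylene end at C5 and a methyl group at C1. C6 bears that methyl group and the pyridine ring, and its double bond goes to C9. The new double bond between C3 and C8 is drawn cis.

Counted from the reactant at its lowest located minimum: electronic energies, gas phase, geometries from B3LYP-D3(BJ)/def2-SVP throughout. This step's barrier reads 24.1 kcal/mol at M06-2X/def2-TZVP and 25.9 kcal/mol at ωB97M-V/def2-TZVP, a move by +1.8 kcal/mol. In its class, 210 steps computed alike, the same change comes to +1.3 kcal/mol in the median and to between +0.7 kcal/mol and +1.8 kcal/mol in eight of ten: this step lies at the upper edge of that span. For a next step of this class computed alike: add the class's median to the barrier at M06-2X/def2-TZVP and allow for 0.6 kcal/mol: in eight of ten or more of these steps the sum lay that near the barrier at ωB97M-V/def2-TZVP. This step's own sum, 25.4 kcal/mol, misses its barrier at ωB97M-V/def2-TZVP by 0.5 kcal/mol: within the allowance; with nothing added the two barriers lie 1.8 kcal/mol apart; this step is one of the 210 steps counted.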